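In `C[c:6]1[n:8][n:1][cH:2][n:4][n:11]1.C1CC1[CH:3]=[CH2:10]>>C[C@@:6]12[N:8]=[N:1][C@@H:2]([N:4]=[N:11]1)[CH2:10][C@H:3]2C1CC1`, which bonds have to be made and which broken, and what is each molecule on the two sides?

The step drawn here, read from left to right, is a Diels-Alder reaction of an azine with an alkene.

Two bonds have to be made, C6-C3 and C2-C10, and both are new on the product side. No connection between two atoms is gone outright; the other changes are changes of bond order. C3-C10, the double bond of the alkene, drops to a single bond. Each of C6-N8, C6-N11, C2-N1 and C2-N4 drops to a single bond. N8-N1 rises to a double bond, and so does N11-N4.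

On the left stands `C[c:6]1[n:8][n:1][cH:2][n:4][n:11]1`, a tetrazine: a six-membered ring of the four nitrogen atoms N8, N1, N4 and N11 and the two carbon atoms C6 and C2. C6 carries a methyl group and C2 a hydrogen. The other molecule, the alkene `[CH2:10]=[CH:3]C1CC1`, has a cyclopropyl group and one hydrogen on C3, and C10 is a methylene end. On the right stands one bicyclic molecule, `C[C@:6]12[N:8]=[N:1][C@H:2]([CH2:10][C@H:3]1C1CC1)[N:4]=[N:11]2`. C6 and C2 are its bridgeheads, linked by three bridges of two atoms each: N8 and N1, N11 and N4, C3 and C10.

The two levels differ in how the energy is computed, not in the structures: the geometries are those of B3LYP-D3(BJ)/def2-SVP; all energies are electronic energies in the gas phase; by reaction energy is meant the difference between the separate, relaxed molecules of the two sides.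

The reaction energy of this step is -22.2 kcal/mol at B3LYP-D3(BJ)/def2-SVP, -16.9 kcal/mol at B3LYP-D3(BJ)/def2-TZVP; that is a shift of +5.3 kcal/mol.

Within the class, over 586 counted steps, the median shift is +6.0 kcal/mol and eight of ten fall between +5.1 kcal/mol and +7.5 kcal/mol; this step is among those counted and lies inside that span.

For a further step in this class, the class's rule gives that step's reaction energy at B3LYP-D3(BJ)/def2-TZVP as the one at B3LYP-D3(BJ)/def2-SVP plus 6.0 kcal/mol, give or take 1.5 kcal/mol, as far as that span reaches from the median; the margin is on the shift between the two levels alone, not on how accurate either level is.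

Worked on this step, -22.2 kcal/mol plus 6.0 kcal/mol makes -16.2 kcal/mol; at B3LYP-D3(BJ)/def2-TZVP the calculation gives -16.9 kcal/mol; the difference, 0.7 kcal/mol, is inside the margin. With the geometries unchanged, a better level, ωB97M-V/def2-TZVP, gives this step a reaction energy of -25.9 kcal/mol.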